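When this ether rearranges, how do the chair and the boat routes compare, and how high is each barrier?

Let us start with the drawing, `Clc1ccccc1[C:9]([O:7][CH2:4][CH:2]=[CH2:1])=[CH2:6]`, and look at what sits on the reacting atoms. C9 carries a phenyl ring with a chlorine at the ortho position, it is joined to O7, and it is double-bonded to C6. O7 links C9 to C4. C4 is a methylene group attached to C2, and C2 is double-bonded to C1. C6 and C1 are bare methylene ends, and C2 carries one hydrogen. The one substituent on this chain of six atoms is therefore the aryl group on C9.

Now read across the arrow, `Clc1ccccc1[C:9]([O:7][CH2:4][CH:2]=[CH2:1])=[CH2:6]>>Clc1ccccc1[C:9](=[O:7])[CH2:6][CH2:1][CH:2]=[CH2:4]`, and the changes can be taken straight from the drawing. C6-C1 forms and O7-C4 breaks. C9-O7 rises to a double bond, C4-C2 rises to a double bond, C6-C9 drops to a single bond and C2-C1 drops to a single bond. The product is `C=CCCC(=O)c1ccccc1Cl`, a ketone with a terminal alkene at the end of its chain.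

Both routes make and break exactly these bonds, and both link the same two structures. What separates them is a name. At the transition state the reacting atoms C6, C9, O7, C4, C2 and C1 form a ring of six atoms, and that ring is a chair on one path and a boat on the other.

Before any number, here is what a forecaster expected from the structures alone. The forecaster reasoned that the boat would set the two fragments eclipsed over each other, with poorer overlap in the partly formed bonds. The forecaster expected that the chair would stagger everything. The forecaster judged that the aryl group on C9 would sit much alike in both shapes, and that the ortho chlorine would twist the ring similarly in both. The forecaster expected that the chair path would have the lower barrier, and it guessed a definite size for the gap.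

What follows is electronic energy at ωB97M-V/def2-TZVP on geometries from B3LYP-D3(BJ)/def2-SVP in the gas phase wherever nothing else is named, with each barrier counted from the reactant at its lowest located minimum. On the order of the two barriers, the blind forecast that the chair path would have the lower barrier holds: the barrier in electronic energy above the reactant at its lowest located minimum at ωB97M-V/def2-TZVP//B3LYP-D3(BJ)/def2-SVP in the gas phase on the chair path, 30.0 kcal/mol, is lower than that on the boat path, 34.2 kcal/mol. The blind forecast of 5.0 kcal/mol for the gap by which the chair path would lie below the other, both barriers taken in electronic energy above the reactant at its lowest located minimum at ωB97M-V/def2-TZVP//B3LYP-D3(BJ)/def2-SVP in the gas phase, came out 0.8 kcal/mol too large, which counts as a hit.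

In the calculation, the barrier in electronic energy above the reactant at its lowest located minimum at ωB97M-V/def2-TZVP//B3LYP-D3(BJ)/def2-SVP in the gas phase of the chair path lies 4.2 kcal/mol below that of the boat path, and the chair path is favoured over the boat path, of the paths computed. Beyond the saddle points lies the ketone, and the reaction energy in electronic energy between the separate, relaxed molecules of the two sides at ωB97M-V/def2-TZVP//B3LYP-D3(BJ)/def2-SVP in the gas phase on the boat path, -20.1 kcal/mol, and that on the chair path, -20.2 kcal/mol, are about the same.

Next, go to the two saddle points and look at the bonds in play. Bond orders are Wiberg bond orders in the IAO basis, at B3LYP-D3(BJ)/def2-SVP. Take the chair path to begin with. Its optimised structure has lengths of 2.32 Å for C6-C1 and 1.90 Å for O7-C4 at the chair transition state, and at the chair transition state, O7-C4 is further along than C6-C1. The boat path comes to lengths of 2.39 Å for C6-C1 and 1.92 Å for O7-C4 at the boat transition state, and O7-C4 is further along than C6-C1 at the boat transition state. As for the position along the path, the transition state is central in both paths. Comparing the two shapes bond by bond, the two paths are about the same in the O7-C4 distance, the share of its change in bond order that C6-C1 has made and the share of its change in bond order that O7-C4 has made, all at the transition state. Now the new bond between the two methylene ends: C6-C1 at the boat transition state, 2.39 Å, is longer than that bond at the chair transition state, 2.32 Å.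

How does the C6-C1 distance at the transition state go along with the barrier here?

In this pair the lower barrier in electronic energy above the reactant at its lowest located minimum at ωB97M-V/def2-TZVP//B3LYP-D3(BJ)/def2-SVP in the gas phase goes with the shorter C6-C1 distance at the transition state.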